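In `C[B:9](C)[C@H:4]1[CH:8]=[CH:6][CH:3]=[C:5]1c1ccccc1>>C[B:9](C)[C@@:5]1(c2ccccc2)[CH:4]=[CH:8][CH:6]=[CH:3]1` the bond to be made is B9-C5 and the bond to be broken is B9-C4. As drawn, from left to right, this step is a [1,5]-sigmatropic shift of a boryl group around a cyclopentadiene ring. The reactant is a cyclopentadiene with five ring carbons, taken in the order C4, C8, C6, C3, C5, and closed by the link between C5 and C4. C4 is the saturated ring carbon: it carries one hydrogen and the dimethylboryl group, and it is drawn as a stereocentre. C8, C6 and C3 each carry one hydrogen, and C5 carries the phenyl group and no hydrogen. The double bonds as drawn are C6-C8 and C5-C3, and the single bond C3-C6 joins them into a conjugated diene. The boron atom B9 is three-coordinate, with two methyl groups and C4 as its neighbours, and no atom in the molecule carries a formal charge. C4 and C5 are direct neighbours in the ring, so the boron atom passes to the adjacent ring carbon in this step. Four ring bonds change order as drawn: C4-C8 rises to a double bond, C3-C6 rises to a double bond, C5-C3 drops to a single bond, and C6-C8 drops to a single bond. Every hydrogen stays on its carbon, the phenyl group stays on C5, and both methyl groups stay on B9. The product is a new cyclopentadiene with its double bonds at C4-C8 and C3-C6. Its saturated ring carbon is C5, which bears the dimethylboryl and phenyl groups side by side, and the product as drawn has no stereocentre. B3LYP-D3(BJ)/def2-SVP for energies, geometries and harmonic frequencies alike, an ideal gas at 298.15 K and 1 atm; in this class one molecule passes through the saddle point, and barriers count from the reactant at its lowest located minimum. From electronic to Gibbs free energy a barrier adds three changes: zero-point energy, thermal enthalpy, and entropy times minus the temperature. 9.6 kcal/mol in electronic energy, 10.6 kcal/mol in free energy: a correction of +1.0 kcal/mol. By itself the entropy term is +1.8 kcal/mol: on one molecule's way to the saddle point, translation and nearly all rotation stay as they were. 46 reactions of the class are counted: their median correction is +0.8 kcal/mol, and four of five run from +0.3 kcal/mol to +1.2 kcal/mol; here it lies inside that range. A margin of 0.5 kcal/mol around the electronic barrier plus 0.8 kcal/mol took in at least four in five of these reactions: keep it for a further reaction. Here: 10.4 kcal/mol by the sum, 10.6 kcal/mol by the calculation: 0.2 kcal/mol apart, inside the margin.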